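Two bromines on one ketene carbon and a methyl group on one alkyne carbon are the groups that the drawing places at the reacting atoms: `O=[C:5]=[C:8](Br)Br.C[C:1]#[CH:4]>>C[C:1]1=[CH:4][C:8](Br)(Br)[C:5]1=O`. As drawn, from left to right, this step is a [2+2] cycloaddition of a ketene with an alkyne to a cyclobutenone. The ketene is `O=[C:5]=[C:8](Br)Br`: C5 carries the oxygen and is double-bonded to C8, and C8 bears both bromines. The alkyne is `[CH:4]#[C:1]C`, with a triple bond between C1, which carries the methyl group, and C4, which carries a hydrogen. The product `C[C:1]1=[CH:4][C:8](Br)(Br)[C:5]1=O` has a four-membered ring. The new bond C8-C4 joins the carbon with the two bromines to the alkyne carbon with the hydrogen. The new bond C5-C1 joins the carbon with the oxygen to the alkyne carbon with the methyl group. C8-C5 drops to a single bond, and C1-C4 drops to a double bond.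

Barriers are heights above the separated molecules; the level is B3LYP-D3(BJ)/def2-SVP throughout, and the kind of energy is electronic; nothing was optimised in a solvent model: the gas-phase geometries are kept, and the energy in such a model is computed on them as they are. For this step a barrier of 16.8 kcal/mol in the gas phase stands beside one of 13.5 kcal/mol in a conductor-like polarizable continuum model of acetonitrile; that makes a shift of -3.3 kcal/mol. Among the steps counted for the class, 80 in all, this change of medium moves the barrier by -1.7 kcal/mol in the median; -3.2 kcal/mol to -0.4 kcal/mol covers eight of ten steps; this step, itself counted, lies below that span. Should a further step of the class come up, the estimate of the barrier in the conductor-like model of acetonitrile is the value in the gas phase less 1.7 kcal/mol, plus or minus 1.5 kcal/mol, the span's greatest distance from the median; the margin is as wide as the shift scatters in the class and says nothing of a model's accuracy; at 1.5 kcal/mol the margin is over half of the median's 1.7 kcal/mol: the rule says which way the barrier shifts rather than how far. Taking this step as the case, 16.8 kcal/mol less 1.7 kcal/mol is 15.1 kcal/mol; computed in the conductor-like model of acetonitrile, the barrier is 13.5 kcal/mol, and that leaves 1.6 kcal/mol, outside the margin; with nothing taken off the gap would be 3.3 kcal/mol.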